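Start with the drawing: `N#Cc1ccc(/[CH:3]=[CH:5]/[CH2:2][SiH3:9])cc1>>N#Cc1ccc([C@H:3]([CH:5]=[CH2:2])[SiH3:9])cc1`. On the left, the silyl group, Si9 with its three hydrogens, sits on the methylene carbon C2. Next to C2 stands C5, and C5 is joined by a double bond to C3, which carries the benzene ring with its cyano group at the para position. On the right, Si9 sits on C3, beside the ring, and C2 has become a terminal methylene end. Si9-C3 forms and Si9-C2 breaks. C2-C5 rises to a double bond, and C5-C3 drops to a single bond. The step drawn here, read from left to right, is a 1,3-silyl shift of an allylsilane.

For anyone planning around this step, the questions are practical ones. How high is the saddle point between these two structures? Does that height move when the bare electronic energy gives way to another kind of energy? And where does the step end up relative to its start?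

One convention comes ahead of any figure: what follows is electronic energy at ωB97M-V/def2-TZVP on geometries from B3LYP-D3(BJ)/def2-SVP in the gas phase wherever nothing else is named, with each barrier counted from the reactant at its lowest located minimum. On that footing, the step carries a barrier in electronic energy above the reactant at its lowest located minimum at ωB97M-V/def2-TZVP//B3LYP-D3(BJ)/def2-SVP in the gas phase that comes to 46.6 kcal/mol. Zero-point energy is the next term to bring in, and with it the step shows a barrier in electronic energy with zero-point energy above the reactant at its lowest located minimum at ωB97M-V/def2-TZVP//B3LYP-D3(BJ)/def2-SVP in the gas phase that comes to 45.6 kcal/mol. Going from electronic energy to electronic energy with zero-point energy at B3LYP-D3(BJ)/def2-SVP in the gas phase moves the barrier, counted from the reactant at its lowest located minimum, by 1.0 kcal/mol, which counts as about the same.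

Thermal terms come next. The enthalpy of activation is the enthalpy of the saddle point minus that of the reactant, which puts zero-point and thermal energy on top of the electronic energy. The calculation places the step at a barrier in enthalpy above the reactant at its lowest located minimum at ωB97M-V/def2-TZVP//B3LYP-D3(BJ)/def2-SVP in the gas phase that comes to 45.1 kcal/mol. Going from electronic energy to enthalpy at B3LYP-D3(BJ)/def2-SVP in the gas phase lowers the barrier, counted from the reactant at its lowest located minimum, by 1.5 kcal/mol.

Now to free energy, starting from the harmonic treatment: here the step has a barrier in free energy (harmonic, 1 atm) above the reactant at its lowest located minimum at ωB97M-V/def2-TZVP//B3LYP-D3(BJ)/def2-SVP in the gas phase that comes to 47.0 kcal/mol. Going from electronic energy to free energy (harmonic, 1 atm) at B3LYP-D3(BJ)/def2-SVP in the gas phase moves the barrier, counted from the reactant at its lowest located minimum, by 0.4 kcal/mol, which counts as about the same. Low modes are the next thing to change, and the treatment after Grimme gives a barrier in free energy (low modes after Grimme, 1 atm) above the reactant at its lowest located minimum at ωB97M-V/def2-TZVP//B3LYP-D3(BJ)/def2-SVP in the gas phase that comes to 46.5 kcal/mol.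

The standard state comes at the end of the list. Harmonic free energy at the other standard state gives a barrier in free energy (harmonic, 1 M) above the reactant at its lowest located minimum at ωB97M-V/def2-TZVP//B3LYP-D3(BJ)/def2-SVP in the gas phase that comes to 47.0 kcal/mol. The treatment after Grimme at that state gives a barrier in free energy (low modes after Grimme, 1 M) above the reactant at its lowest located minimum at ωB97M-V/def2-TZVP//B3LYP-D3(BJ)/def2-SVP in the gas phase that comes to 46.5 kcal/mol.

Where does the step lead? The step has a reaction energy in electronic energy between the minima at the two ends of the path at ωB97M-V/def2-TZVP//B3LYP-D3(BJ)/def2-SVP in the gas phase that comes to 4.6 kcal/mol. It also has a reaction energy in electronic energy between the minima at the two ends of the path at B3LYP-D3(BJ)/def2-SVP in the gas phase that comes to 6.7 kcal/mol.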